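Which bonds change in this step, and what barrier does the calculation find for it? On the left of `[BH3-:7][NH3+:8].COC(=O)c1ccc([N:5]=[CH2:1])cc1>>[BH2:7][NH2:8].COC(=O)c1ccc([NH:5][CH3:1])cc1`, boron B7 and nitrogen N8 are joined by a single bond; B7 bears three hydrogens, H7 among them, and a formal negative charge, and N8 bears three hydrogens, H8 among them, and a formal positive charge. The step drawn here, read from left to right, is a transfer of two hydrogens from an amine borane to an imine. The second molecule is the imine. Its carbon C1 is a methylene end with two hydrogens, doubly bonded to nitrogen N5. N5 bears no hydrogen; its other bond goes straight to a six-membered benzene ring. Across that ring from N5 stands the methyl ester group, attached through its carbonyl carbon. No bond of the ring or of the ester group changes in the step as drawn. The hydrogens to watch are H7 on boron and H8 on nitrogen, which stand on neighbouring atoms of one molecule. The two atoms that receive them, C1 and N5, are neighbours as well. H7 moves to carbon: B7-H7 breaks and H7-C1 forms. H8 moves to nitrogen: H8-N8 breaks and H8-N5 forms. Two bonds form and two break, all four of them bonds to hydrogen. C1-N5 drops to a single bond. New in the products are the two bonds to hydrogen: C1 now bears three hydrogens as a methyl group on N5, and N5 bears the former H8, that methyl group and the ring. The boron-nitrogen molecule has lost both formal charges, and B7 and N8 each bear two hydrogens. Both barriers are electronic energies in the gas phase, counted from the complex of the two partners, on geometries from B3LYP-D3(BJ)/def2-SVP. The two molecules first bind to a complex that lies 12.7 kcal/mol below them at B3LYP-D3(BJ)/def2-SVP; from the separated molecules the saddle point stands at 0.1 kcal/mol: the barriers here count from the complex, where the climb starts. The depth of the complex is no sharp number here: in a double-zeta basis close partners borrow each other's basis functions, and that lowers both the complex and the transition state by a few kcal/mol against the separated molecules. 12.8 kcal/mol at B3LYP-D3(BJ)/def2-SVP, 14.8 kcal/mol at B3LYP-D3(BJ)/def2-TZVP: this step's barrier moves by +2.0 kcal/mol between the two. That move has a median of +1.9 kcal/mol in its class (55 steps computed alike) and runs from +1.0 kcal/mol to +2.6 kcal/mol in eight of ten: this step lies inside that span. In eight of ten or more of these steps the class's median, added to the barrier at B3LYP-D3(BJ)/def2-SVP, gave the barrier at B3LYP-D3(BJ)/def2-TZVP to within 0.9 kcal/mol: on a next step of the class computed alike allow for that much. For this step too the sum came within the allowance: 14.7 kcal/mol, 0.1 kcal/mol from its barrier at B3LYP-D3(BJ)/def2-TZVP; without the median added the miss is 2.0 kcal/mol; this step is itself among the 55 steps counted.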